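The opening glance at the structures goes to the six-membered ring and to the small molecule on the product side: `COc1cccc([C:4]2=[CH:2][C@@H:6](C)[N:5]=[N:9][CH2:1]2)c1>>COc1cccc([C:4](/[CH:2]=[CH:6]/C)=[CH2:1])c1.[N:5]#[N:9]`. The step drawn here, read from left to right, is a retro-Diels-Alder loss of dinitrogen from a 3,6-dihydropyridazine to a diene.

The ring is made up of C4, C2, C6, N5, N9 and C1. C4 bears the methoxyphenyl group and is double-bonded to C2. C6 carries the methyl group, C1 is a methylene, and N5 and N9 are joined by a double bond. The methoxy group stands on the aryl ring, and none of the aryl bonds is among those that change. The drawn product requires that C6-N5 and C1-N9 break, that C6-C2 and C4-C1 rise to double bonds, and that C2-C4 drops to a single bond, while the nitrogen pair leaves as dinitrogen.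

The forecaster reasoned that both carbon-nitrogen bonds would break at once. In the forecaster's view, the strong triple bond and the conjugated diene would supply a large driving force. That force should pull the transition state toward the reactant side. Two sigma bonds would still have to stretch substantially before the nitrogen-nitrogen bond reached triple character. The forecaster concluded that the transition state would be central.

The forecaster reasoned that the two breaking bonds would differ. It expected the methyl-bearing C6 to stabilise partial radical or cationic character better than the bare methylene C1. It expected the aryl group on C4 to help spread allylic character over C1 (probably a mistake, since C4 is the middle carbon of that allyl unit, where an aryl group adds little delocalisation), and it judged the effect at C6 to be the stronger one. The forecaster inferred that C6-N5 would be longer than C1-N9 at the transition state.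

For the barrier, the forecaster assumed that a ring of this type would lose dinitrogen under mild heating. It reasoned that the release of a small molecule would lower the free-energy barrier relative to the enthalpic one.

In the calculation, the path runs in one stage. At the methyl-bearing end, the optimised structures have C6-N5 at 1.52 Å at the reactant end of the path and C6-N5 at 1.90 Å at the transition state. The forecast of 2.25 Å for C6-N5 was 0.35 Å too long. At the methylene end, the same two points of the path have C1-N9 at 1.50 Å at the reactant end of the path and C1-N9 at 1.77 Å at the transition state. The forecast of 2.05 Å for C1-N9 was 0.28 Å too long.

The bond orders are of Wiberg's kind, in the IAO basis and the charges are IAO charges, at B3LYP-D3(BJ)/def2-SVP. On that scale, the breaking pair stands at C6-N5 with a bond order of 0.53 at the transition state and C1-N9 with a bond order of 0.64. The carbon chain of the emerging diene carries C6-C2 with a bond order of 1.30, C4-C1 with a bond order of 1.22 and C2-C4 with a bond order of 1.51. The nitrogen pair shows N9-N5 with a bond order of 2.34. How far have the breaking bonds come? C6-N5 stands at 42% of its change in bond order, and C1-N9 stands at 34% of its change in bond order. The two breaking bonds have made 38% of their change in bond order on average. The blind forecast that the transition state would be central does not hold: the saddle point is early.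

The energies remain. The level is ωB97M-V/def2-TZVP//B3LYP-D3(BJ)/def2-SVP in the gas phase and the energies are given in free energy (harmonic, 1 atm), unless something else is named; a barrier is counted from the minimum at the reactant end of the path. The step as a whole has a reaction energy of -44.2 kcal/mol in free energy (harmonic, 1 atm) between the minima at the two ends of the path at ωB97M-V/def2-TZVP//B3LYP-D3(BJ)/def2-SVP in the gas phase. The path to the saddle point has a barrier in free energy (harmonic, 1 atm) above the minimum at the reactant end of the path at ωB97M-V/def2-TZVP//B3LYP-D3(BJ)/def2-SVP in the gas phase that comes to 10.5 kcal/mol. The blind forecast of 25.0 kcal/mol for the barrier in free energy (harmonic, 1 atm) above the minimum at the reactant end of the path at ωB97M-V/def2-TZVP//B3LYP-D3(BJ)/def2-SVP in the gas phase was 14.5 kcal/mol too high.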